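`CC[N:6]=[N+:7]=[N-:1].FC(F)(F)OC[C:5]#[CH:8]>>CC[n:6]1[n:7][n:1][c:5](COC(F)(F)F)[cH:8]1`

`CC[N:6]=[N+:7]=[N-:1].C1COC(C[C:5]#[CH:8])O1>>CC[n:6]1[n:7][n:1][c:5](CC2OCCO2)[cH:8]1`

One class holds both reactions shown: taken from left to right as drawn, either one is a 1,3-dipolar cycloaddition of an azide to an alkyne.

Both the trifluoromethoxy member and the 1,3-dioxolan-2-yl member have the same azide on the left-hand side: an ethyl group on N6, then N7 and N1 in a chain, with N6-N7 and N7-N1 drawn as double bonds, a plus charge on N7 and a minus charge on N1. Beside it stands a terminal alkyne, with the triple bond C8-C5, a hydrogen on C8 and a methylene carbon on C5. The right-hand side of each reaction is one molecule, built on a ring of five atoms: N6, N7, N1, C5 and C8. That ring has two bonds that the left-hand side lacks, N6-C8 and N1-C5, the same two in both members. The two formal charges are gone, and so are the triple bond and the two double bonds as drawn on the left; N6-N7, N7-N1 and C8-C5 are now ring bonds. The one group that is changed hangs on the methylene carbon: in the trifluoromethoxy member a trifluoromethoxy group, joined through its oxygen; in the 1,3-dioxolan-2-yl member a 1,3-dioxolan-2-yl group, joined through the ring carbon between its two oxygens. On both sides of each reaction the methylene carbon stands between that group and C5, which places the group one atom removed from the atoms whose bonds change.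

Neither kind of energy has structures of its own: structures and harmonic frequencies are those of B3LYP-D3(BJ)/def2-SVP; the reaction energies compared come from the single level B3LYP-D3(BJ)/def2-SVP, for the gas phase; two reaction energies within 1.0 kcal/mol of each other are too close to call; otherwise the more negative one is named as the lower; right-hand side less left-hand side, taken between the separate, relaxed molecules of the two sides: that is either member's reaction energy; free energy is meant at 298.15 K, with each molecule as an ideal gas at 1 atm; a product that is one molecule has less free motion than the two reactants had, and only the free energy counts that loss of entropy. In electronic energy the reaction energy of the trifluoromethoxy member is -78.8 kcal/mol and that of the 1,3-dioxolan-2-yl member -76.8 kcal/mol: a difference of 2.0 kcal/mol, and the trifluoromethoxy member lies lower. The trifluoromethoxy member has a reaction energy of -61.0 kcal/mol in free energy, the 1,3-dioxolan-2-yl member one of -59.3 kcal/mol; the two differ by 1.7 kcal/mol, with the trifluoromethoxy member the lower. Run the 1,3-dioxolan-2-yl member's reaction forwards and the trifluoromethoxy member's backwards, on paper: the energy of that exchange is the 1,3-dioxolan-2-yl member's reaction energy less the trifluoromethoxy member's. The step from electronic energy to free energy changes the reaction energy of the trifluoromethoxy member by +17.8 kcal/mol and that of the 1,3-dioxolan-2-yl member by +17.5 kcal/mol; the difference between the two changes by 0.3 kcal/mol, from +2.0 kcal/mol to +1.7 kcal/mol. From 327 reactions of this class 420 pairs were formed and counted: signs aside, the median is 18.2 kcal/mol for a reaction energy's shift and 0.4 kcal/mol for a difference's change, and 0.8 kcal/mol bounds the change in eight pairs out of ten; for the 264 pairs that can be ranked in electronic energy, the ranking in free energy is the same in 225, reversed in none and too close to call in 39; this pair is part of that count. On a further pair from this class, the difference in free energy can be put equal to the one in electronic energy, a rule that is off by 0.8 kcal/mol or less eight times out of ten; the ranking is kept in 225 of 264 ranked pairs; the 0.4 kcal/mol of a difference compares with 18.2 kcal/mol for a reaction energy on its own: at least double; agreement between the two settings is counted; the accuracy of the harmonic treatment is a separate matter. Carried over unchanged, this pair's difference would be off by 0.3 kcal/mol, within the 0.8 kcal/mol allowed; in electronic energy as in free energy, the lower reaction energy belongs to the trifluoromethoxy member.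

How often such an estimate holds was counted on some computed cases of the class; for further cases it may hold less often.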